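A: The methylnaphthoquinone at the end of the side chain and the ligands on cobalt come through this step unchanged.

B: Here is the cobalt hydride alkene complex going over to the cobalt alkyl: `[CoH:5]<-1(<-[P:3](C)(C)C)(<-[C-:4]#[O+])(<-[CH:1](CCC2=C(C(c3c(C2=O)cccc3)=O)C)=[CH2:6]1)<-[C-]#[O+]>>[Co:5]([CH2:6][CH2:1]CCC1C(c2ccccc2C(=O)C=1C)=O)(<-[P:3](C)(C)C)(<-[C-:4]#[O+])<-[C-]#[O+]`. The drawing shows an insertion of an alkene into a cobalt-hydrogen bond that gives the linear alkyl.

A: What sits on the metal at the start?

B: At the start Co5 carries trimethylphosphine and two carbon monoxide ligands, alongside H5 and the C1-C6 alkene. On Co5, P3 starts beside H5, and at the end it still stands beside H5.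

A: And what happens to the bonds?

B: C1-H5 forms while Co5-H5 and Co5-C1 turn into an agostic contact. The drawing leaves it out, but at the end H5 and C1 are still held by Co5, an agostic contact.

A: Which method stands behind this step?

B: Behind the energies and geometries stands a neural network potential, OrbMol v2; OrbMol v2 aims to copy ωB97M-V/def2-TZVPD, and a small network trained at this level on similar steps corrected energies and geometries alike. All three points were calculated as singlets. One arrangement of the ligands was computed. No other reactive group of the molecule was tried.

A: What was forecast for it?

B: The forecaster saw the drawing, the kind of step, the method and a note on the starting form, and no number. The forecaster judged the start a crowded, electron-saturated metal hydride. It reasoned that the strongly accepting carbon monoxide ligands left the metal a weak back-donor that held the alkene only fairly weakly, while the trimethylphosphine strengthened the metal-hydrogen bond a little and, standing beside H5, added pressure that the migration could relieve. It expected the alkene to turn first until C1-C6 lay in line with the metal-hydrogen bond, with the cost of the lost back-bonding folded into the barrier. It then expected the hydrogen to shift to C1 as C6 tightened onto the metal, an easy motion for first-row hydrides given the hydrogen's spherical orbital, and it judged the distant quinone ring a bystander. It reasoned that the product, an electron-short alkyl with an empty site, lay mildly uphill, with a weak agostic contact recovering part of the cost. It judged the saddle point somewhat late, yet expected substantial metal-hydrogen contact to remain there.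

A: What did the calculation find for the energies?

B: Gas-phase electronic energy is meant, measured from the starting form. The calculation yields a climb of 6.9 kcal/mol to the saddle point. The barrier belongs to one starting conformer. The second minimum sits 2.6 kcal/mol below the first. The profile also carries 9.5 kcal/mol for the reverse step. Zero-point energy is not part of the electronic energies, and a hydrogen moves in this step.

A: How did the forecast fare on those?

B: On the barrier the forecaster said 12.0 kcal/mol, which is 5.1 kcal/mol too high. The guess for end minus start, 5.0 kcal/mol, came out 7.6 kcal/mol too high.

A: And the geometry of the moving hydrogen?

B: At the top C1-H5 is 1.63 Å, at the finish 1.17 Å. The guess of 1.62 Å for C1-H5 at the saddle proved 0.01 Å too short. Co5-H5 stands at 1.49 Å at the top, against 1.47 Å at the outset and 1.71 Å at the finish. For Co5-H5 at the saddle point the forecast stood at 1.52 Å, 0.03 Å too long.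

A: What do the carbons and the ligands do?

B: At the outset Co5-C1 is 2.08 Å, at the top 2.10 Å, at the finish 2.21 Å. C1-C6 stands at 1.41 Å at the top, against 1.40 Å at the outset and 1.50 Å at the finish. Judged by Co5-H5, Co5-C1 and C1-C6, the saddle point lies earlier than the forecaster's "somewhat late". At the top Co5-C6 is 2.04 Å, at the finish 1.96 Å. Co5-P3 is 2.16 Å at the outset, 2.20 Å at the top and 2.21 Å at the finish. Co5-C4 reads 1.77 Å at the top, against 1.80 Å at the outset and 1.75 Å at the finish. At the start the alkene lies across the line from Co5 to H5, and at the transition state it is still partly turned. Which carbon ends on cobalt was set by the drawing and not found by the calculation.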